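The forecaster could see the drawn structures, the list of bonds that change, the level and the medium; no computed number was available to it. The reaction is `[CH2:2]=[CH2:6].CC(C)=[CH:1][NH2:9]>>[CH3:6][CH3:2].CC(C)=[C:1]=[NH:9]`. As drawn, two hydrogens leave one molecule and arrive on the other. H1 starts on C1 and H9 starts on N9, and these two atoms are bonded to each other. C1-H1 breaks and N9-H9 breaks, while C6-H1 forms and C2-H9 forms. The reacting atoms C1, H1, C6, C2, H9 and N9 make up a ring of six atoms at the transition state. The products are `[CH3:6][CH3:2]` and `CC(C)=[C:1]=[NH:9]`. For naming, partner A is `CC(C)=[CH:1][NH2:9]`, which bears C1, H1, H9 and N9, and partner B is `[CH2:2]=[CH2:6]`, which bears C2 and C6.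

The forecaster reasoned that the cumulated product would be weakly bound and that this should raise the barrier. It thought that transfers of two hydrogens between neutral closed-shell molecules would carry barriers within a certain range, and it expected this case toward the upper part of that range. Both hydrogens were expected to lie roughly midway between their old and new partners. The forecaster argued that the hydrogen leaving nitrogen should be somewhat more advanced than the hydrogen leaving carbon, since it judged the bond to nitrogen the weaker one. It also thought that the lone pair on nitrogen would push the formation of the cumulene. The forecaster concluded that C2-H9 should be the shorter of the two new bonds. For the look of the transition state, the forecaster guessed a central geometry.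

The geometry of the saddle point comes before any energy. In the optimised structure the hydrogen that leaves carbon is found with C6-H1 at 1.39 Å at the transition state. On this distance, the forecast of 1.55 Å for C6-H1 was 0.16 Å too long. The hydrogen that leaves nitrogen is found with C2-H9 at 1.32 Å. The forecast of 1.45 Å for C2-H9 was 0.13 Å too long, which counts as a hit. The two breaking bonds complete the ring: the calculation has C1-H1 at 1.30 Å and N9-H9 at 1.36 Å, against C1-H1 at 1.10 Å at the reactant end of the path and N9-H9 at 1.02 Å.

How far has each bond come? A convention is needed here: by bond order is meant the Wiberg bond order in the IAO basis, by charge the IAO charge, at B3LYP-D3(BJ)/def2-SVP. For the two new bonds, C6-H1 stands at 46% of its change in bond order at the transition state, and C2-H9 stands at 53% of its change in bond order. For the two old bonds, C1-H1 stands at 47% of its change in bond order, and N9-H9 stands at 55% of its change in bond order. Over the whole set, the four forming and breaking bonds have made 50% of their change in bond order on average. As to where the saddle point lies between the two sides, the blind forecast that the transition state would be central holds: the saddle point is central.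

What remains is the height of the saddle point. On the convention for energies, what follows is electronic energy at ωB97M-V/def2-TZVP on geometries from B3LYP-D3(BJ)/def2-SVP in the gas phase wherever nothing else is named, with each barrier counted from the separated molecules. The cost of bringing the two molecules into their shapes at the saddle point is unevenly shared: the electronic distortion energy of partner A at B3LYP-D3(BJ)/def2-SVP in the gas phase, 59.3 kcal/mol, is larger than that of partner B, 16.6 kcal/mol. Against this cost stands an electronic interaction energy of -33.8 kcal/mol between the two distorted partners at the transition state at B3LYP-D3(BJ)/def2-SVP in the gas phase. Across the three methods applied to the same geometries, the barrier in electronic energy above the separated molecules in the gas phase, always with the saddle point and the minima on both sides as optimised at B3LYP-D3(BJ)/def2-SVP, comes to 42.0 kcal/mol at B3LYP-D3(BJ)/def2-SVP, 50.7 kcal/mol at M06-2X/def2-TZVP and 51.6 kcal/mol at ωB97M-V/def2-TZVP. The blind forecast of 40.0 kcal/mol for the barrier in electronic energy above the separated molecules at ωB97M-V/def2-TZVP//B3LYP-D3(BJ)/def2-SVP in the gas phase was 11.6 kcal/mol too low.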